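The ring of `Fc1c(F)c(F)c([C:6]2=[CH:5][CH:9]=[CH:7][C@H:1]2[SiH3:2])c(F)c1F` has five carbons: C1, C5, C6, C7 and C9. C1 is the saturated one and carries the silyl group, Si2, and a hydrogen. On one side it is bonded to C6, which bears the pentafluorophenyl group. On the other side it is bonded to C7, which bears a hydrogen. The double bonds as drawn are C5-C6 and C7-C9.

Which bonds change? On both paths Si2-C1 breaks, and the silyl group moves to a ring neighbour of C1.

On path 1 the new bond is Si2-C7. C1-C6 and C9-C5 each rises to a double bond, while C7-C9 and C5-C6 each drops to a single bond. The product is `Fc1c(F)c(F)c([C:6]2=[CH:1][C@H:7]([SiH3:2])[CH:9]=[CH:5]2)c(F)c1F`, with the aryl ring still on C6 and C6 still doubly bonded.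

On path 2 the new bond is Si2-C6. C1-C7 and C5-C9 each rises to a double bond, while C6-C5 and C9-C7 each drops to a single bond. The product is `Fc1c(F)c(F)c([C:6]2([SiH3:2])[CH:5]=[CH:9][CH:7]=[CH:1]2)c(F)c1F`, in which C6 carries both the silyl group and the pentafluorophenyl group.

What should tell the two paths apart? From the structures one would expect the answer to lie on the receiving carbon. The forecaster reasoned that the silyl group would arrive at C7 with nothing in its way. The forecaster thought that the aryl ring would stay conjugated with the diene on this path. It reasoned that on path 2 the arriving silicon would press against the aryl ring on C6. It argued that C6 would become a quaternary centre and that the aryl group would be pulled out of conjugation. The forecaster expected that the path 2 product would lie above the path 1 product and that the transition state would inherit part of that penalty. The forecaster expected that path 1 would have the lower barrier, and it guessed a size for the gap as well.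

Energies are given in electronic energy at ωB97M-V/def2-TZVP//B3LYP-D3(BJ)/def2-SVP in the gas phase, unless something else is named, and a barrier is counted from the reactant at its lowest located minimum. The blind forecast that path 1 would have the lower barrier holds: the barrier in electronic energy above the reactant at its lowest located minimum at ωB97M-V/def2-TZVP//B3LYP-D3(BJ)/def2-SVP in the gas phase on path 1, 12.7 kcal/mol, is lower than that on path 2, 15.4 kcal/mol. On the size of the gap, the blind forecast of 3.5 kcal/mol for the gap by which path 1 would lie below the other, both barriers taken in electronic energy above the reactant at its lowest located minimum at ωB97M-V/def2-TZVP//B3LYP-D3(BJ)/def2-SVP in the gas phase, came out 0.8 kcal/mol too large, which counts as a hit.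

Where does that leave the pair? Path 1 is favoured over path 2, of the paths computed. Set side by side, the barrier in electronic energy above the reactant at its lowest located minimum at ωB97M-V/def2-TZVP//B3LYP-D3(BJ)/def2-SVP in the gas phase of path 2 lies 2.7 kcal/mol above that of path 1. A second pair of numbers stands beside these: the barrier in electronic energy above the reactant at its lowest located minimum at B3LYP-D3(BJ)/def2-SVP in the gas phase on path 2, 17.7 kcal/mol, is higher than that on path 1, 14.8 kcal/mol.

How do the two sides of each path compare? The reaction energy in electronic energy between the separate, relaxed molecules of the two sides at ωB97M-V/def2-TZVP//B3LYP-D3(BJ)/def2-SVP in the gas phase on path 1, 0.8 kcal/mol, is lower than that on path 2, 6.9 kcal/mol.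

What does each transition state look like? Path 1 shows lengths of 2.16 Å for Si2-C7 and 2.16 Å for Si2-C1 at the transition state of path 1. Path 2 shows lengths of 2.15 Å for Si2-C6 and 2.23 Å for Si2-C1 at the transition state of path 2.

How far have the bonds come? The bond orders are of Wiberg's kind, in the IAO basis, at B3LYP-D3(BJ)/def2-SVP. Si2-C7 stands at 50% of its change in bond order at the transition state of path 1, and Si2-C1 stands at 50% of its change in bond order. On the other path, Si2-C6 stands at 59% of its change in bond order at the transition state of path 2, and Si2-C1 stands at 59% of its change in bond order. The transition state is central in both paths.

Where do the two transition states part? Si2-C1 is the bond that breaks on both paths. Si2-C1 at the transition state of path 2, 2.23 Å, is longer than that bond at the transition state of path 1, 2.16 Å. In bond order, the share of its change in bond order that Si2-C1 has made at the transition state of path 1, 50%, is smaller than that at the transition state of path 2, 59%.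

And the Si2-C1 distance at the transition state, how does it go with the barrier?

In this pair the lower barrier in electronic energy above the reactant at its lowest located minimum at ωB97M-V/def2-TZVP//B3LYP-D3(BJ)/def2-SVP in the gas phase goes with the shorter Si2-C1 distance at the transition state.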